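Start with the atoms that will react. In `CC1(C)[CH:2]=[CH:8][CH:3]=[CH:6]1` the four carbons C2, C8, C3 and C6 make up the two double bonds of a five-membered ring, and the fifth ring atom is a saturated carbon carrying two methyl groups. That saturated carbon is bonded directly to both C2 and C6: each end of the diene has the dimethyl carbon as its neighbour, while C8 and C3 between them carry hydrogen. In `NC(=O)[CH:4]=[CH2:7]` the double bond runs from C7, a bare methylene end, to C4, which carries one hydrogen and the carbamoyl group.

Which bonds does the addition have to make? The drawn reaction is `CC1(C)[CH:2]=[CH:8][CH:3]=[CH:6]1.NC(=O)[CH:4]=[CH2:7]>>CC1(C)[C@@H:2]2[CH:8]=[CH:3][C@H:6]1[C@H:4](C(N)=O)[CH2:7]2`. Two bonds form, C2-C7 and C6-C4. In the same step C8-C3 rises to a double bond, C2-C8 and C3-C6 drop to single bonds, and C7-C4 drops to a single bond. The reacting atoms form a ring of six atoms at the transition state. The dimethyl carbon stays bonded to C2 and C6 throughout.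

Where does the fork lie? Both paths make those same two bonds from the same two molecules. They go by two names, exo and endo, and they end at two products: `CC1(C)[C@@H:2]2[CH:8]=[CH:3][C@H:6]1[C@H:4](C(N)=O)[CH2:7]2` on the exo path and `CC1(C)[C@@H:2]2[CH:8]=[CH:3][C@H:6]1[C@@H:4](C(N)=O)[CH2:7]2` on the endo path, which differ in the configuration at C4. The reference group is the carbamoyl group: on the endo path it points towards the diene's two inner carbons, and on the exo path away from them. Both transition states are s-cis, with the oxygen of the carbonyl group on C4 on the same side of its bond to C4 as the double bond C7-C4.

What would the structures alone lead one to expect? The forecaster reasoned that the amide carbonyl on the endo path would gain some attraction from the C8-C3 fragment. The forecaster thought that one methyl group would point towards the approaching dienophile. The forecaster reasoned that the amide on the exo path would press against that methyl group. The endo path should escape this, since only small hydrogens of C4 and C7 would lie near that carbon. The forecaster expected that the endo path would have the lower barrier, and it guessed a definite gap between the two.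

Unless the sentence names something else, read every energy as electronic energy at ωB97M-V/def2-TZVP on geometries from B3LYP-D3(BJ)/def2-SVP in the gas phase and every barrier as measured from the separated molecules. On the barriers themselves, the blind forecast that the endo path would have the lower barrier holds: the barrier in electronic energy above the separated molecules at ωB97M-V/def2-TZVP//B3LYP-D3(BJ)/def2-SVP in the gas phase on the exo path, 20.8 kcal/mol, is higher than that on the endo path, 16.2 kcal/mol. The blind forecast of 2.0 kcal/mol for the gap by which the endo path would lie below the other, both barriers taken in electronic energy above the separated molecules at ωB97M-V/def2-TZVP//B3LYP-D3(BJ)/def2-SVP in the gas phase, came out 2.6 kcal/mol too small.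

Side by side, the endo path is favoured over the exo path, of the paths computed: the barrier in electronic energy above the separated molecules at ωB97M-V/def2-TZVP//B3LYP-D3(BJ)/def2-SVP in the gas phase of the endo path lies 4.6 kcal/mol below that of the exo path.

What do the transition states themselves look like? For the state of the bonds there, by bond order is meant the Wiberg bond order in the IAO basis, at B3LYP-D3(BJ)/def2-SVP. The transition state is early in both paths. How do the two paths compare in the forming bonds? The two paths are about the same in the mean share of their change in bond order that the two forming bonds have made, the share of its change in bond order that C2-C7 has made, the share of its change in bond order that C6-C4 has made and the synchronicity, all at the transition state.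

And the two products? The reaction energy in electronic energy between the separate, relaxed molecules of the two sides at ωB97M-V/def2-TZVP//B3LYP-D3(BJ)/def2-SVP in the gas phase on the exo path, -29.1 kcal/mol, and that on the endo path, -29.8 kcal/mol, are about the same.

A second pair of barriers comes from the geometry method itself, where the barrier in electronic energy above the separated molecules at B3LYP-D3(BJ)/def2-SVP in the gas phase on the endo path, 11.1 kcal/mol, is lower than that on the exo path, 14.4 kcal/mol.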